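`[CH:6]#[N+:5][S-:2].C[C:7](C)=[CH:4]c1c(F)c(F)c(F)c(F)c1F`

The question is which bonds change when this nitrile sulfide meets this alkene, and how high the barrier of the step stands. Read off the drawing, two methyl groups sit on C7, a pentafluorophenyl group and one hydrogen sit on C4, one hydrogen sits on C6, and S2 is bonded to N5 alone: `[CH:6]#[N+:5][S-:2].C[C:7](C)=[CH:4]c1c(F)c(F)c(F)c(F)c1F>>C[C:7]1(C)[CH:6]=[N:5][S:2][C@@H:4]1c1c(F)c(F)c(F)c(F)c1F`. As drawn, from left to right, this step is a 1,3-dipolar cycloaddition of a nitrile sulfide to an alkene.

The nitrile sulfide, `[CH:6]#[N+:5][S-:2]`, is a chain of three heavy atoms. C6 is joined to N5 by a triple bond, and N5 is joined to S2 by a single bond. N5 carries the formal positive charge and S2 the formal negative charge, and the two ends of the chain are C6 and S2.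

The alkene, `C[C:7](C)=[CH:4]c1c(F)c(F)c(F)c(F)c1F`, has its double bond between C7 and C4. C7 bears no hydrogen. C4 is bonded to one carbon of a benzene ring, and fluorine stands on each of the five remaining ring carbons, two of them on the carbons next to the one bonded to C4.

Two bonds form. C6-C7 joins the carbon end of the chain to the alkene carbon with the two methyl groups, and S2-C4 joins the sulfur end to the alkene carbon with the pentafluorophenyl group. C6-N5 drops to a double bond, and C7-C4 drops to a single bond.

The product, `C[C:7]1(C)[CH:6]=[N:5][S:2][C@@H:4]1c1c(F)c(F)c(F)c(F)c1F`, holds a new five-membered ring, and its drawing shows no formal charges. In that ring C7 bears two methyl groups and two ring carbons, C6 bears its hydrogen and a double bond to N5, and C4 is a stereocentre as drawn, bearing hydrogen, the pentafluorophenyl group, S2 and C7.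

Geometries from B3LYP-D3(BJ)/def2-SVP; on them electronic energies in the gas phase, barriers from the separated molecules. -9.3 kcal/mol: by so much this step's barrier moves from B3LYP/def2-SVP, 14.9 kcal/mol, to B3LYP-D3(BJ)/def2-SVP, 5.6 kcal/mol. That move has a median of -9.6 kcal/mol in its class (462 steps computed alike) and runs from -11.5 kcal/mol to -7.5 kcal/mol in eight of ten: this step lies inside that span. In eight of ten or more of these steps the class's median, added to the barrier at B3LYP/def2-SVP, gave the barrier at B3LYP-D3(BJ)/def2-SVP to within 2.1 kcal/mol: on a next step of the class computed alike allow for that much. For this step the sum is 5.3 kcal/mol and the barrier at B3LYP-D3(BJ)/def2-SVP 5.6 kcal/mol: 0.3 kcal/mol apart, within the allowance; taken as it is, the barrier at B3LYP/def2-SVP misses that at B3LYP-D3(BJ)/def2-SVP by 9.3 kcal/mol; this step is one of the 462 steps counted.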